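Notes to self on one step, starting at the reactant end of the path, with every bond as drawn on the left. The reaction, with labels on the reacting atoms: `COC(=O)[C:2]1=[C:5](F)[CH2:6][S:3](=O)(=O)[CH2:4]1>>COC(=O)[C:2]([C:5](F)=[CH2:6])=[CH2:4].O=[S:3]=O`.

The step drawn here, read from left to right, is a cheletropic loss of sulfur dioxide from a 3-sulfolene to a diene.

Go through the left side atom by atom. The reactant, `COC(=O)[C:2]1=[C:5](F)[CH2:6][S:3](=O)(=O)[CH2:4]1`, is a single five-membered ring. Walking round it: C2 is double-bonded to C5, C5 is bonded to C6, C6 to S3, S3 to C4, and C4 back to C2. C2 carries the methyl ester group, C5 carries the fluorine, and S3 carries two oxygens. C6 and C4 are the two methylene carbons, one on each side of S3. These two carbons have different neighbours: C6 is bonded to the fluorine carbon C5, and C4 is bonded to the ester carbon C2. So the ring has no symmetry that maps C6-S3 onto C4-S3.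

Now the right side, which holds two molecules: the open-chain diene `[CH2:6]=[C:5](F)[C:2](=[CH2:4])C(=O)OC` and sulfur dioxide `O=[S:3]=O`. Comparing the two sides, two bonds break, C6-S3 and C4-S3, and S3 leaves with its two oxygens. C6-C5 rises to a double bond. C2-C4 rises to a double bond. C5-C2 drops to a single bond. The four carbons stay linked as one chain, the ester group stays on C2, and the fluorine stays on C5.

What is open? How high is the top of the path? Where on the path does the transition state lie? And do C6-S3 and C4-S3 change together, or one after the other?

Two conventions for everything below. Unless something else is named, an energy here is an electronic energy at B3LYP-D3(BJ)/def2-SVP in the gas phase, and a barrier is counted from the minimum at the reactant end of the path. The bond orders are of Wiberg's kind, in the IAO basis.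

The two carbon-sulfur bonds around S3 are what to look at on the climb, with their lengths and bond orders side by side. 24% into the stretch of the path in which the bonds change, the electronic energy at B3LYP-D3(BJ)/def2-SVP in the gas phase stands at 12.1 kcal/mol above the minimum at the reactant end of the path; C6-S3 is 2.03 Å long (bond order 0.59), C4-S3 is 2.05 Å long (0.60).

Next, the top of the profile and its place on the path. The transition state lies at 51% of the stretch of the path in which the bonds change, and judged by how far the bond changes have come, the transition state is central. For the height of the top, the calculation gives a barrier in electronic energy above the minimum at the reactant end of the path at B3LYP-D3(BJ)/def2-SVP in the gas phase that comes to 20.6 kcal/mol. Right beside it stands a barrier in electronic energy above the minimum at the reactant end of the path at ωB97M-V/def2-TZVP//B3LYP-D3(BJ)/def2-SVP in the gas phase that comes to 34.6 kcal/mol.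

Now the question of sequence for the two breaking bonds. Along the path C4-S3 and C6-S3 change together. Each bond can also be read on its own. C4-S3 is half changed at 46% of the stretch of the path in which the bonds change, and C6-S3 is half changed at 47% of that stretch. At the top of the path itself, at the transition state, C4-S3 and C6-S3 are about equally far along.

Past the top, the same two bonds are still the thing to look at, on the far side of the profile from the reactant ring. 74% into the stretch of the path in which the bonds change, the electronic energy at B3LYP-D3(BJ)/def2-SVP in the gas phase stands at 16.2 kcal/mol above the minimum at the reactant end of the path; C6-S3 is 2.57 Å long (bond order 0.15), C4-S3 is 2.61 Å long (0.13). The point at 74% of that stretch is not the path's end: its energy stands 13.5 kcal/mol above the minimum at the product end of the path. The step as drawn carries a reaction energy of 2.7 kcal/mol in electronic energy between the minima at the two ends of the path at B3LYP-D3(BJ)/def2-SVP in the gas phase. Oxidised sulfur needs a larger basis than def2-SVP. This step's reaction energy is better taken from ωB97M-V/def2-TZVP, which on the same geometries gives +14.1 kcal/mol.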